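Bonds to make and bonds to break can be read straight off the drawing: `C1CC[CH:2]=[N+:9]([O-:5])C1.C[N:1]=[CH2:6]>>C[N:1]1[C@H:2]2CCCC[N:9]2[O:5][CH2:6]1`. The step drawn here, read from left to right, is a 1,3-dipolar cycloaddition of a nitrone to an imine. C2-N1 forms and O5-C6 forms, the two new bonds of the step. No atom leaves either molecule and no bond breaks outright: C2-N9 drops to a single bond and N1-C6 drops to a single bond. The nitrone is a six-membered ring made of N9, C2 and four methylene carbons. C2 carries one hydrogen and is double-bonded to N9, and N9 bears O5, with a formal plus charge on N9 and a formal minus charge on O5. The imine is an open chain of three heavy atoms: N1 carries a methyl group and is double-bonded to C6, a methylene end. In the product both formal charges are gone. C2 now holds N1, N9, a ring carbon and its hydrogen, and is drawn as a stereocentre. The new five-membered ring of N1, C2, N9, O5 and C6 shares C2-N9 with the six-membered ring. The transition state of this step is exo. Every barrier is taken from the separated molecules; every structure stays as optimised in the gas phase; a solvent model changes the energy alone; barriers are told in electronic energy, at B3LYP-D3(BJ)/def2-SVP. From a conductor-like polarizable continuum model of acetonitrile to the SMD (solvation model based on density) continuum model of acetonitrile this step's barrier goes from 8.9 kcal/mol to 7.7 kcal/mol: a change of -1.2 kcal/mol. In the class as counted, 65 steps, eight of ten shifts lie from -1.7 kcal/mol to -0.6 kcal/mol, around a median of -1.1 kcal/mol; this step, itself counted, lies within that span. For a further step that belongs to this class, to get the barrier in the SMD model of acetonitrile, take 1.1 kcal/mol off the one in the conductor-like model of acetonitrile, plus or minus 0.6 kcal/mol, the farthest that the span runs from its median; the margin is on the shift alone, not on how true either model is; at 0.6 kcal/mol the margin is over half of the median's 1.1 kcal/mol: the rule says which way the barrier shifts rather than how far. For the step at hand, 8.9 kcal/mol less 1.1 kcal/mol gives 7.8 kcal/mol; computed in the SMD model of acetonitrile, the barrier is 7.7 kcal/mol; the gap, 0.1 kcal/mol, lies inside the margin; without the 1.1 kcal/mol of the rule the gap is 1.2 kcal/mol.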